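`COc1ccccc1[C@H:2]1[O:3][C:8](=O)[C:5]1(C)C`

An ortho-methoxyphenyl group sits on C2, a carbon that also carries one hydrogen and the oxygen O3 of a four-membered ring, and two methyl groups sit on the neighbouring ring carbon C5: `COc1ccccc1[C@H:2]1[O:3][C:8](=O)[C:5]1(C)C>>COc1ccccc1[CH:2]=[C:5](C)C.O=[C:8]=[O:3]`. As drawn, from left to right, this step is a loss of carbon dioxide from a beta-lactone ([2+2] cycloreversion to an alkene). The fourth ring atom, C8, is a carbonyl carbon bonded to O3 and C5, and O3 is the oxygen of the cyclic ester. The methoxy group stands on the benzene ring at the position next to the carbon bonded to C2. C2 is drawn with a defined configuration, and C5 carries no hydrogen. The step takes one molecule to two. Two bonds break, C5-C8 and C2-O3. C5-C2 rises to a double bond, which gives an alkene with the aryl group and a hydrogen at C2 and the two methyl groups at C5. O3-C8 rises to a double bond, and C8 then holds two oxygens and nothing else, as carbon dioxide. The alkene has no stereocentre, and with two methyl groups on C5 it has no cis or trans forms. A barrier is counted from the reactant at its lowest located minimum; every structure stays as optimised in the gas phase; a solvent model changes the energy alone; one level serves throughout, B3LYP-D3(BJ)/def2-SVP, and the energies are electronic. This step's barrier stands at 37.2 kcal/mol in the gas phase and at 33.8 kcal/mol in a conductor-like polarizable continuum model of toluene: a change of -3.4 kcal/mol. In the class as counted, 172 steps, the shifts centre on a median of -2.1 kcal/mol, with eight of ten inside -3.5 kcal/mol to -0.3 kcal/mol; this step, itself counted, lies within that span. Should a further step of the class come up, the barrier in the conductor-like model of toluene is estimated as the one in the gas phase less 2.1 kcal/mol; the margin that goes with the estimate is 1.8 kcal/mol (so far does the span reach from its median); the margin is as wide as the shift scatters in the class and says nothing of a model's accuracy; the margin of this class is larger than half of its median shift (1.8 kcal/mol against 2.1 kcal/mol): in eight of ten counted steps the barrier shifts the same way, by -3.5 kcal/mol at one end and -0.3 kcal/mol at the other. Worked through for this step, 37.2 kcal/mol less 2.1 kcal/mol equals 35.1 kcal/mol; in the conductor-like model of toluene the calculation finds 33.8 kcal/mol, so that 1.3 kcal/mol lies between the two, inside the margin; had nothing been taken off, 3.4 kcal/mol would lie between the two.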